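Student: How high is the barrier when an imine and an alkylhydrazine swap bonds across four atoms, and what does the saddle point look like?

Tutor: Let us begin with what a forecaster thought on seeing only the drawn structures. The forecaster pictured the ethyl carbon passing from one nitrogen to the other while the hydrazine nitrogen attacked the imine carbon. It reasoned that nothing was charged at the start and that no proton relay would soften the process. The forecaster argued that a saturated carbon would have to be partly bonded to two nitrogens at once inside a small ring. The forecaster judged the imine nitrogen to be a weak nucleophile toward such a carbon, and it thought that the nucleophilic hydrazine nitrogen would help without removing the cost. From this a costly step was expected. The migrating carbon should sit roughly midway between the two nitrogens, with both partial bonds stretched. The forecaster reasoned that the breaking bond should be the shorter of the two because the bond to the imine nitrogen would lag. The forecaster assumed a reaction energy close to zero, and it concluded that the transition state should be central.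

Now the molecules themselves. In the naming used from here on, partner A is `C/[CH:7]=[N:6]/C`, which bears N6 and C7, and partner B is `C[CH2:2][NH:1]N`, which bears N1 and C2. Reading the drawn structures, N1-C7 forms, C2-N6 forms, and C2-N1 breaks. The reacting atoms N1, C2, N6 and C7 form a ring of four atoms at the transition state.

Look at the migrating carbon in the optimised saddle point. On the side it is leaving, the geometry has C2-N1 at 2.04 Å at the transition state. The forecast of 2.05 Å for C2-N1 was 0.01 Å too long, which counts as a hit. On the side it is approaching, one finds C2-N6 at 2.29 Å. For this contact, the forecast of 2.12 Å for C2-N6 was 0.17 Å too short. The remaining new bond shows N1-C7 at 1.49 Å.

Lengths tell only part of it, and bond orders tell how far each bond has come. A word on definitions: by bond order is meant the Wiberg bond order in the IAO basis, by charge the IAO charge, at B3LYP-D3(BJ)/def2-SVP. By that count, N1-C7 has made 93% of its change in bond order at the transition state. For the two bonds at the ethyl carbon, C2-N1 has made 58% of its change in bond order, and C2-N6 has made 38% of its change in bond order. Over the whole set, the three forming and breaking bonds have made 63% of their change in bond order on average. As to where the saddle point lies on the path, the blind forecast that the transition state would be central does not hold: this is a late transition state.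

That leaves your question about the height. The convention comes before any energy: barriers are counted from the complex of the two partners; unless something else is named they are given in electronic energy, in the gas phase, at ωB97M-V/def2-TZVP//B3LYP-D3(BJ)/def2-SVP. The calculation gives a 78.5 kcal/mol barrier in electronic energy above the complex of the two partners at ωB97M-V/def2-TZVP//B3LYP-D3(BJ)/def2-SVP in the gas phase. The blind forecast of 46.0 kcal/mol for the barrier in electronic energy above the complex of the two partners at ωB97M-V/def2-TZVP//B3LYP-D3(BJ)/def2-SVP in the gas phase was 32.5 kcal/mol too low.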